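Which bonds change when this phenyl-bearing pyrone meets this difluoromethyl alkyne, and how far does the barrier of that step depend on the kind of calculation?

Let us take it slowly, starting from the drawing: `O=c1o[cH:7][c:3](-c2ccccc2)[cH:4][cH:5]1.FC(F)[C:9]#[CH:6]>>O=C1O[C@@H:7]2[C:3](c3ccccc3)=[CH:4][C@H:5]1[C:9](C(F)F)=[CH:6]2`. The reacting atoms of the pyrone are the ring carbons C5 and C7. C5 stands next to the carbonyl carbon, C7 stands next to the ring oxygen, and each carries one hydrogen. C3, beside C7, bears the phenyl group, and C4, between C3 and C5, bears a hydrogen. On the alkyne, C9 carries the difluoromethyl group and C6 carries a hydrogen.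

The step drawn here, read from left to right, is a Diels-Alder reaction of a 2-pyrone with an alkyne.

Now the bonds. The pyrone is a six-membered ring of five carbons and one oxygen. Written with alternating bonds, it has double bonds at C5-C4 and C3-C7 and a single bond at C4-C3. The alkyne has its triple bond at C9-C6. Two bonds form in this step: C5-C9 joins the substituted alkyne carbon to the ring carbon beside the carbonyl group, and C7-C6 joins the alkyne's other carbon to the ring carbon beside the ring oxygen. C5-C4 drops to a single bond, C3-C7 drops to a single bond, and C4-C3 rises to a double bond. C9-C6 changes from a triple bond to a double bond.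

New in the product is a six-membered carbon ring holding two double bonds, bridged across C5 and C7 by the lactone unit. C5 now bears C9 and C7 now bears C6, and each keeps its hydrogen.

On geometries from B3LYP-D3(BJ)/def2-SVP throughout: electronic energies in the gas phase, with barriers from the separated molecules. This step's barrier is 14.0 kcal/mol at B3LYP-D3(BJ)/def2-SVP and 17.3 kcal/mol at B3LYP-D3(BJ)/def2-TZVP: it moves by +3.3 kcal/mol. The 163 steps of its class computed alike show +3.7 kcal/mol in the median for that change, eight of ten between +2.9 kcal/mol and +4.6 kcal/mol: this step lies inside that span. The barrier at B3LYP-D3(BJ)/def2-SVP with the class's median added came within 0.9 kcal/mol of the barrier at B3LYP-D3(BJ)/def2-TZVP in eight of ten or more of these steps: allow for as much on a next step of the class. This step's own sum, 17.7 kcal/mol, misses its barrier at B3LYP-D3(BJ)/def2-TZVP by 0.4 kcal/mol: within the allowance; taken as it is, the barrier at B3LYP-D3(BJ)/def2-SVP misses that at B3LYP-D3(BJ)/def2-TZVP by 3.3 kcal/mol; this step is itself among the 163 steps counted.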